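`C[N+:9](=[CH2:7])[N-:5]C(=O)C(F)(F)F.Br[C:3]#[CH:8]`

Before any number is quoted, the step itself has to be pinned down. Two bonds have to be made: C7-C8 forms and N5-C3 forms. As drawn, C7-N9 drops to a single bond, and the triple bond C8-C3 is drawn double in the product. The partners are `C[N+:9](=[CH2:7])[N-:5]C(=O)C(F)(F)F` and `Br[C:3]#[CH:8]`, and what comes out is the ring compound `C[N:9]1[CH2:7][CH:8]=[C:3](Br)[N:5]1C(=O)C(F)(F)F`, a ring of five atoms that carries the bromine on C3.

How high is the barrier of this step? The question is incomplete until a convention is fixed: energies are given in electronic energy at ωB97M-V/def2-TZVP//B3LYP-D3(BJ)/def2-SVP in the gas phase, unless something else is named, and a barrier is counted from the separated molecules. On these terms the saddle point stands at a barrier of 12.7 kcal/mol in electronic energy above the separated molecules at ωB97M-V/def2-TZVP//B3LYP-D3(BJ)/def2-SVP in the gas phase.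

What does the vibrational zero level do to that figure? With it included, the climb comes out as a barrier of 13.2 kcal/mol in electronic energy with zero-point energy above the separated molecules at ωB97M-V/def2-TZVP//B3LYP-D3(BJ)/def2-SVP in the gas phase. And the thermal terms? They lead to a barrier of 12.8 kcal/mol in enthalpy above the separated molecules at ωB97M-V/def2-TZVP//B3LYP-D3(BJ)/def2-SVP in the gas phase.

Which value does the free energy take here? The harmonic treatment yields a barrier of 25.1 kcal/mol in free energy (harmonic, 1 atm) above the separated molecules at ωB97M-V/def2-TZVP//B3LYP-D3(BJ)/def2-SVP in the gas phase. The free energy of activation is the difference in free energy between the transition state and the chosen starting point, and it is the quantity that enters a rate expression. Does it matter how the low modes are handled? Treated the other way, the same saddle point has a barrier of 25.4 kcal/mol in free energy (low modes after Grimme, 1 atm) above the separated molecules at ωB97M-V/def2-TZVP//B3LYP-D3(BJ)/def2-SVP in the gas phase. Which standard state is meant? With the other one, the harmonic count arrives at a barrier of 23.2 kcal/mol in free energy (harmonic, 1 M) above the separated molecules at ωB97M-V/def2-TZVP//B3LYP-D3(BJ)/def2-SVP in the gas phase.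

One thing is still open: from where is the count taken? The two molecules form a complex ahead of the saddle point, and that complex is a starting point of its own. Seen from it, the calculation finds a barrier of 17.4 kcal/mol in electronic energy above the complex of the two partners at ωB97M-V/def2-TZVP//B3LYP-D3(BJ)/def2-SVP in the gas phase. What becomes of the free energy from that same zero? There the step shows a barrier of 20.3 kcal/mol in free energy (harmonic, 1 M) above the complex of the two partners at ωB97M-V/def2-TZVP//B3LYP-D3(BJ)/def2-SVP in the gas phase. How far apart do the two zeros lie at the level of the geometry? There, counted from the complex of the two partners the barrier in electronic energy at B3LYP-D3(BJ)/def2-SVP in the gas phase is 6.4 kcal/mol higher than counted from the separated molecules. The depth of the complex is no sharp number here: in a double-zeta basis close partners borrow each other's basis functions, and that lowers both the complex and the transition state by a few kcal/mol against the separated molecules.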